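`CO[C@H:3]1[CH:7]=[C:9](Cl)[C:8]1=O`

Groups on the ring, straight from the drawing: a methoxy group and a hydrogen on C3, a hydrogen on C7, a chlorine on C9, the carbonyl oxygen on C8. The reaction as drawn is `CO[C@H:3]1[CH:7]=[C:9](Cl)[C:8]1=O>>CO/[CH:3]=[CH:7]/[C:9](Cl)=[C:8]=O`. As drawn, from left to right, this step is an electrocyclic ring opening of a cyclobutenone to a vinylketene.

The reactant is a four-membered ring of carbon atoms, running C3, C7, C9, C8 and back to C3. C3 is the one saturated ring carbon and the stereocentre of the molecule, with the methoxy oxygen attached directly to it. It has C7 as a ring neighbour on one side and the carbonyl carbon C8 on the other. C7 and C9 share the ring's carbon-carbon double bond, so the chlorine sits on a doubly bonded carbon, and that same carbon is joined to C8. C8 therefore has two ring neighbours, C3 and C9, and carries the carbonyl oxygen as its third substituent.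

Four bonds between labelled atoms change, and no new sigma connection appears as drawn. C8-C3 breaks, which opens the ring. C9-C7 drops to a single bond. C7-C3 rises to a double bond. C8-C9 rises to a double bond.

The product is an open chain with two new double bonds. C3 is no longer a stereocentre: it bears the methoxy group and a hydrogen at the end of an alkene, with the methoxy oxygen and C9 drawn trans. C9 keeps its chlorine, and C8 now stands between C9 and the oxygen as the central carbon of the ketene.

Barriers from the reactant at its lowest located minimum, in electronic energy, in the gas phase, on geometries optimised at B3LYP-D3(BJ)/def2-SVP. -0.5 kcal/mol: by so much this step's barrier moves from B3LYP/def2-SVP, 22.7 kcal/mol, to B3LYP-D3(BJ)/def2-SVP, 22.2 kcal/mol. The 578 steps of its class computed alike show -0.5 kcal/mol in the median for that change, eight of ten between -1.3 kcal/mol and +0.1 kcal/mol: this step lies inside that span. Between B3LYP/def2-SVP and B3LYP-D3(BJ)/def2-SVP the class's median move is small, -0.5 kcal/mol: on a next step of this class computed alike it is the allowance that counts: 0.8 kcal/mol around the barrier at B3LYP/def2-SVP with the median added, as in eight of ten or more of these steps. On this step itself 22.7 kcal/mol with the median added gives 22.2 kcal/mol, 0.0 kcal/mol from the 22.2 kcal/mol at B3LYP-D3(BJ)/def2-SVP: within that allowance.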